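A: Here is the drawing: `c1ccc(-n2n[cH:5][c:8]3c2nc[cH:7][c:3]3-[c:4]2[cH:9]ncn[c:10]2[NH2:2])nc1`. Start at the far end, at a pyridine ring, which is joined through the carbon beside its ring nitrogen to a nitrogen of a pyrazole ring.

B: Walk on through the pyrazole. Its neighbouring ring nitrogen leads to the carbon holding H5, and that carbon is bonded to C8, a fusion atom shared with a second pyridine ring.

A: The other fusion carbon carries the pyrazole nitrogen with the pyridine substituent, and also the ring nitrogen of the fused pyridine. From C8 the path runs to C3, and C3 is bonded to C7.

B: C3 then reaches out to C4 of a pyrimidine ring. In that ring, C9 and C10 each lead to a ring nitrogen, with a lone carbon between those nitrogens.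

A: Every bond stays in place, and the start and the end are drawn alike. The action lies at the single bond C4-C3.

B: The step is a biaryl-type turn through the plane.

A: Around C4-C3, C9 bears a hydrogen, C10 bears an amino group, C7 bears a hydrogen and C8 belongs to a fused ring.

B: The hydrogen labels follow those atoms, with H2 on the nitrogen at C10. What does the drawing leave open? Which edges pass each other, and how far do the rings turn? Which hydrogens meet? Does C4-C3 itself change, and does the angle at C3 give way? What does the passage cost, and where does it end?

A: The neural network potential OrbMol v2 gave both energies and geometries.

B: At the saddle point C10 faces C7 and C9 faces C8. The twist of one ring against the other is about 50° before the turn, 7° in the transition structure and about 50° after the turn. The dihedral angle C10-C4-C3-C8 is 173° at the saddle.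

A: At the saddle point, where C10 meets C7, H2···H7 is down to 1.79 Å. On the edge where C9 faces C8, the closest contact at the transition state is H9···H5 at 1.84 Å.

B: C4-C3 passes from 1.48 Å through 1.49 Å at the transition state to 1.48 Å. The angle C4-C3-C7 is 123° at all three points.

A: The potential was fitted to ωB97M-V in def2-TZVPD.

B: Now for the cost of the passage.

A: The measure is gas-phase electronic energy, from the starting form, unless said otherwise.

B: The turn carries a barrier of 9.9 kcal/mol in electronic energy, alongside a free energy barrier of 11.3 kcal/mol at 298 K (Grimme's treatment of low modes).

A: The path started from one starting conformer.

B: The end lies at 0.0 kcal/mol in electronic energy against the start, which counts as level. The free energy of the step at 298 K comes to 0.0 kcal/mol.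

A: Only this passage was computed, not the one that brings C10 past C8.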